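In `CC(C)[C:7]#[N+:2][CH2-:3].C[N:5]=[CH2:8]>>CC(C)[C:7]1=[N:2][CH2:3][N:5](C)[CH2:8]1`, two bonds form, C7-C8 and C3-N5, while C7-N2 drops to a double bond and C8-N5 drops to a single bond. The step drawn here, read from left to right, is a 1,3-dipolar cycloaddition of a nitrile ylide to an imine. The nitrile ylide `[CH2-:3][N+:2]#[C:7]C(C)C` brings its methylene carbon C3 and the carbon C7, which bears the isopropyl group. The imine `[CH2:8]=[N:5]C` brings its methylene carbon C8 and its nitrogen N5, which bears the methyl group. The product `CC(C)[C:7]1=[N:2][CH2:3][N:5](C)[CH2:8]1` carries a five-membered ring. In that product, N2 links C3 to C7, and N5 links C3 to C8.

How high is the barrier of this step? In which kind of energy is it quoted, and from which starting point is it counted? Unless the sentence names something else, read every energy as electronic energy at ωB97M-V/def2-TZVP on geometries from B3LYP-D3(BJ)/def2-SVP in the gas phase and every barrier as measured from the separated molecules. For this saddle point the calculation yields a barrier that comes to 4.9 kcal/mol in electronic energy above the separated molecules at ωB97M-V/def2-TZVP//B3LYP-D3(BJ)/def2-SVP in the gas phase.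

Bare electronic energy is the start of the walk through the kinds of energy. Zero-point energy is the vibrational energy that every molecule keeps even in its lowest vibrational state. With this term the same saddle point stands at a barrier that comes to 6.4 kcal/mol in electronic energy with zero-point energy above the separated molecules at ωB97M-V/def2-TZVP//B3LYP-D3(BJ)/def2-SVP in the gas phase. Enthalpy is the next kind of energy, and the same structures carry a barrier that comes to 5.8 kcal/mol in enthalpy above the separated molecules at ωB97M-V/def2-TZVP//B3LYP-D3(BJ)/def2-SVP in the gas phase. Free energy comes after that. The harmonic treatment gives a barrier that comes to 18.0 kcal/mol in free energy (harmonic, 1 atm) above the separated molecules at ωB97M-V/def2-TZVP//B3LYP-D3(BJ)/def2-SVP in the gas phase. A different treatment of the low modes leaves the saddle point with a barrier that comes to 18.6 kcal/mol in free energy (low modes after Grimme, 1 atm) above the separated molecules at ωB97M-V/def2-TZVP//B3LYP-D3(BJ)/def2-SVP in the gas phase. Last comes the standard state. Under the new standard state, the low-mode treatment gives a barrier that comes to 16.7 kcal/mol in free energy (low modes after Grimme, 1 M) above the separated molecules at ωB97M-V/def2-TZVP//B3LYP-D3(BJ)/def2-SVP in the gas phase. The harmonic treatment, under that same state, gives a barrier that comes to 16.1 kcal/mol in free energy (harmonic, 1 M) above the separated molecules at ωB97M-V/def2-TZVP//B3LYP-D3(BJ)/def2-SVP in the gas phase.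

All these barriers start from the separated molecules. The two partners also form a complex at the reactant end of the path, and that minimum is a second starting point. For the electronic energy, this starting point gives a barrier that comes to 9.5 kcal/mol in electronic energy above the complex of the two partners at ωB97M-V/def2-TZVP//B3LYP-D3(BJ)/def2-SVP in the gas phase. For the free energy, it gives a barrier that comes to 11.2 kcal/mol in free energy (low modes after Grimme, 1 M) above the complex of the two partners at ωB97M-V/def2-TZVP//B3LYP-D3(BJ)/def2-SVP in the gas phase.

How far apart do the two starting points lie on the geometries themselves? Counted from the complex of the two partners the barrier in electronic energy at B3LYP-D3(BJ)/def2-SVP in the gas phase is 6.4 kcal/mol higher than counted from the separated molecules. One caution: in a basis of this size each partner borrows the other's basis functions once the two are close, which lowers the complex and the transition state by a few kcal/mol against the separated molecules (basis-set superposition).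

Where does the step lead? The step has a reaction energy of -64.7 kcal/mol in electronic energy between the minima at the two ends of the path at ωB97M-V/def2-TZVP//B3LYP-D3(BJ)/def2-SVP in the gas phase. The path also has a reaction energy of -56.8 kcal/mol in electronic energy between the minima at the two ends of the path at B3LYP-D3(BJ)/def2-SVP in the gas phase.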